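`Oc1ccc([C:4](=[CH:5]/[CH:6]=[CH2:9])/[CH:11]=[CH:2]\[CH3:3])cc1`

A: Start with the drawing, `C=C/C=C(\C=C/C)c1ccc(O)cc1`. C3 is a methyl group on C2, and C2 is double-bonded to C11. C11 is joined to C4, which carries the hydroxyphenyl ring and a double bond to C5. C5 is joined to C6, and C6 is double-bonded to the methylene end C9.

B: Which hydrogen moves, and where can it land?

A: H3 leaves the methyl group on either path. In both, H3-C3 breaks, C3-C2 rises to a double bond, C11-C4 rises to a double bond, C2-C11 drops to a single bond and C4-C5 drops to a single bond. On the one-five path H3-C5 forms, and the product is `C=C/C=C(\CC=C)c1ccc(O)cc1`: `C=C/[CH:5]=[C:4](c1ccc(O)cc1)\[CH:11]=[CH:2]/[CH3:3]>>C=C[CH2:5]/[C:4](c1ccc(O)cc1)=[CH:11]\[CH:2]=[CH2:3]`. On the one-seven path H3-C9 forms instead, C5-C6 rises to a double bond and C6-C9 drops to a single bond: `Oc1ccc([C:4](=[CH:5]/[CH:6]=[CH2:9])/[CH:11]=[CH:2]\[CH3:3])cc1>>Oc1ccc([C:4](/[CH:5]=[CH:6]\[CH3:9])=[CH:11]/[CH:2]=[CH2:3])cc1`. Its product, `C=C/C=C(\C=C/C)c1ccc(O)cc1`, is drawn the same as the reactant.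

B: What did the forecaster make of this fork from the structures alone?

A: The forecaster pictured the one-five shift as suprafacial across the diene from C2 to C5. The forecaster pictured the one-seven shift as antarafacial across the whole triene through a helical arrangement. It reasoned that the larger array could place H3 almost linearly between the two ends. It thought that the shorter array would force a bent transfer. It argued that product stability would not control these saddle points. The forecaster expected that the one-seven shift would have the lower barrier. The forecaster also guessed how wide the gap between the two barriers would be. What follows is electronic energy at ωB97M-V/def2-TZVP on geometries from B3LYP-D3(BJ)/def2-SVP in the gas phase wherever nothing else is named, with each barrier counted from the reactant at its lowest located minimum. The blind forecast that the one-seven hydrogen shift to EZ-alkenes path would have the lower barrier holds: the barrier in electronic energy above the reactant at its lowest located minimum at ωB97M-V/def2-TZVP//B3LYP-D3(BJ)/def2-SVP in the gas phase on the one-seven hydrogen shift to EZ-alkenes path, 27.1 kcal/mol, is lower than that on the one-five hydrogen shift to E-alkene path, 40.1 kcal/mol. Turning to the size of the separation, the blind forecast of 10.0 kcal/mol for the gap by which the one-seven hydrogen shift to EZ-alkenes path would lie below the other, both barriers taken in electronic energy above the reactant at its lowest located minimum at ωB97M-V/def2-TZVP//B3LYP-D3(BJ)/def2-SVP in the gas phase, came out 3.0 kcal/mol too small.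

B: Now the geometry. What does the one-five transition state look like around H3?

A: The optimised structure has lengths of 1.46 Å for H3-C5 and 1.42 Å for H3-C3 at the transition state of the one-five hydrogen shift to E-alkene path. For the progress of these bonds, by bond order is meant the Wiberg bond order in the IAO basis, at B3LYP-D3(BJ)/def2-SVP. H3-C5 has made 47% of its change in bond order at the transition state of the one-five hydrogen shift to E-alkene path, and H3-C3 has made 51% of its change in bond order. H3-C3 and H3-C5 are about equally far along at the transition state of the one-five hydrogen shift to E-alkene path.

B: And the one-seven transition state?

A: That saddle point has lengths of 1.38 Å for H3-C9 and 1.37 Å for H3-C3 at the transition state of the one-seven hydrogen shift to EZ-alkenes path. H3-C9 has made 48% of its change in bond order, and H3-C3 has made 52% of its change in bond order. Here too the two bonds can be compared directly: at the transition state of the one-seven hydrogen shift to EZ-alkenes path, H3-C3 and H3-C9 are about equally far along. For the position along each path, the transition state is central in both paths.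

B: Set the bond that both paths break side by side. What does H3-C3 look like in the two saddle points?

A: H3-C3 at the transition state of the one-five hydrogen shift to E-alkene path, 1.42 Å, is longer than that bond at the transition state of the one-seven hydrogen shift to EZ-alkenes path, 1.37 Å. In terms of bond order, the share of its change in bond order that H3-C3 has made at the transition state of the one-five hydrogen shift to E-alkene path, 51%, and that at the transition state of the one-seven hydrogen shift to EZ-alkenes path, 52%, are about the same.

B: Where does that leave the fork?

A: The one-seven hydrogen shift to EZ-alkenes path is favoured over the one-five hydrogen shift to E-alkene path, of the paths computed. In the calculation, the barrier in electronic energy above the reactant at its lowest located minimum at ωB97M-V/def2-TZVP//B3LYP-D3(BJ)/def2-SVP in the gas phase of the one-seven hydrogen shift to EZ-alkenes path lies 13.0 kcal/mol below that of the one-five hydrogen shift to E-alkene path.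

B: What about the two ends of each reaction, the relaxed reactant and product?

A: The reaction energy in electronic energy between the separate, relaxed molecules of the two sides at ωB97M-V/def2-TZVP//B3LYP-D3(BJ)/def2-SVP in the gas phase on the one-seven hydrogen shift to EZ-alkenes path, 0.0 kcal/mol, is lower than that on the one-five hydrogen shift to E-alkene path, 4.1 kcal/mol.

B: And the energies at the level that supplied the geometries?

A: There, the barrier in electronic energy above the reactant at its lowest located minimum at B3LYP-D3(BJ)/def2-SVP in the gas phase on the one-seven hydrogen shift to EZ-alkenes path, 20.7 kcal/mol, is lower than that on the one-five hydrogen shift to E-alkene path, 37.1 kcal/mol.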